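What can be trusted before any number is the drawing. Here is the first reaction: `CC[C:6]#[N+:4][O-:1].FC(F)(F)[C:9]#[N:8]>>CC[c:6]1[n:4][o:1][c:9](C(F)(F)F)[n:8]1`. Here is the second: `CC[C:6]#[N+:4][O-:1].CCC[C:9]#[N:8]>>CCC[c:9]1[o:1][n:4][c:6](CC)[n:8]1`. The first reactant is the same in both, a three-atom unit of C6, N4 and O1 with an ethyl group on C6. Only the group on C9 differs: trifluoromethyl in one member, propyl in the other. C6-N8 forms and O1-C9 forms. C9 is therefore an atom that gains a bond, and the varied group sits directly on it.

That leaves open questions. How high is the barrier with each group? What happens around C9 at each transition state? Where does each path end?

Any energy needs its terms named: unless something else is named, an energy here is an electronic energy at ωB97M-V/def2-TZVP on geometries from B3LYP-D3(BJ)/def2-SVP in the gas phase and a barrier is counted from the separated molecules. In the calculation, from the trifluoromethyl member to the propyl member the barrier in electronic energy above the separated molecules at ωB97M-V/def2-TZVP//B3LYP-D3(BJ)/def2-SVP in the gas phase goes up by 4.6 kcal/mol, from 8.5 kcal/mol to 13.1 kcal/mol. A second pair of computed barriers stands beside these: the barrier in electronic energy above the separated molecules at B3LYP-D3(BJ)/def2-SVP in the gas phase for the trifluoromethyl member, 6.2 kcal/mol, is lower than that for the propyl member, 10.2 kcal/mol.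

Next comes each transition state, and that needs terms as well: charges are IAO charges and bond orders are Wiberg bond orders in the IAO basis, at B3LYP-D3(BJ)/def2-SVP. How far has each member travelled along its path? The transition state is early in both members, and the two members are about the same in the mean share of their change in bond order that the two forming bonds have made and the charge on C6, all at the transition state. In the trifluoromethyl member, which new bond has come further, O1-C9 or C6-N8? At the transition state of the trifluoromethyl member, O1-C9 and C6-N8 are about equally far along. How evenly do the bonds change in each member? The synchronicity at the transition state of the trifluoromethyl member, 1.00, is larger than that at the transition state of the propyl member, 0.85.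

Where does each path end? The drawn product is a five-membered ring of C6, N4, O1, C9 and N8. As computed, the reaction energy in electronic energy between the separate, relaxed molecules of the two sides at ωB97M-V/def2-TZVP//B3LYP-D3(BJ)/def2-SVP in the gas phase for the trifluoromethyl member, -64.3 kcal/mol, is lower than that for the propyl member, -59.0 kcal/mol.

Now the atoms of the new bonds, starting at C9, the atom that bears the group. The charge on C9 at the transition state of the trifluoromethyl member, 0.10 e, is more negative than that at the transition state of the propyl member, 0.17 e. What sits on N8, the atom of the second reactant that joins C6? The charge on N8 at the transition state of the trifluoromethyl member, -0.25 e, is more positive than that at the transition state of the propyl member, -0.28 e. That leaves O1, the atom of the first reactant that joins C9. The charge on O1 at the transition state of the propyl member, -0.38 e, is more negative than that at the transition state of the trifluoromethyl member, -0.33 e.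

Does the charge on O1 go along with the barrier here?

In this pair the lower barrier in electronic energy above the separated molecules at ωB97M-V/def2-TZVP//B3LYP-D3(BJ)/def2-SVP in the gas phase goes with the less negative charge on O1 at the transition state.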